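`[H]/N=[C:6](/[N:3]=[C:9]=O)[NH:4]N`

The bonds that change lie in a ring of four atoms at the saddle point: N4, C6, N3 and C9. In the reactant `[H]/N=[C:6](/[N:3]=[C:9]=O)[NH:4]N` the carbon C6 carries three nitrogens: an imine nitrogen with its hydrogen, the nitrogen N3 of the isocyanate group, and N4, which bears one hydrogen and an amino group. The isocyanate carbon C9 is joined to N3 and to oxygen.

In the product `N=[C:6]=[N:3][C:9](=O)[NH:4]N` the hydrazine nitrogen has changed its place. N4-C9 forms, so C9 becomes a carbonyl carbon flanked by two nitrogens. N4-C6 breaks, and C6 is left with two nitrogen neighbours only. N3-C9 drops to a single bond, and C6-N3 rises to a double bond, which leaves C6 with a double bond on either side. The whole event is a shift of the hydrazino group from one carbon to the other, across N3, within one molecule and in one step.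

For someone who wants to use such a number, the questions are plain. How high is the climb to this four-atom ring? What does each level of theory say for it, when the structures themselves are left untouched? And how does the energy of the product end stand against that of the reactant end?

A word on conventions comes ahead of the energies: barriers are counted from the minimum at the reactant end of the path; unless something else is named they are given in electronic energy, in the gas phase, at B3LYP-D3(BJ)/def2-SVP. The saddle point and the two minima were optimised at that level, and every other level is a single point on those structures.

Now the climb itself: with the saddle point and the minima on both sides kept as optimised at B3LYP-D3(BJ)/def2-SVP, the barrier in electronic energy above the minimum at the reactant end of the path in the gas phase comes to 32.8 kcal/mol at B3LYP-D3(BJ)/def2-SVP, 32.9 kcal/mol at B3LYP/def2-SVP, 31.5 kcal/mol at M06-2X/def2-TZVP and 29.5 kcal/mol at ωB97M-V/def2-TZVP.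

The reaction energies deserve their own look. At the level of the geometries the step has a -1.8 kcal/mol reaction energy in electronic energy between the minima at the two ends of the path at B3LYP-D3(BJ)/def2-SVP in the gas phase. Leaving out the dispersion term, the calculation finds a -2.7 kcal/mol reaction energy in electronic energy between the minima at the two ends of the path at B3LYP/def2-SVP//B3LYP-D3(BJ)/def2-SVP in the gas phase. Next in line stands a -2.2 kcal/mol reaction energy in electronic energy between the minima at the two ends of the path at M06-2X/def2-TZVP//B3LYP-D3(BJ)/def2-SVP in the gas phase. The remaining level returns a -2.5 kcal/mol reaction energy in electronic energy between the minima at the two ends of the path at ωB97M-V/def2-TZVP//B3LYP-D3(BJ)/def2-SVP in the gas phase.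

What is left is the size of each shift in the barrier against the level of the geometries. As for the dispersion term, at B3LYP-D3(BJ)/def2-SVP, in electronic energy, the D3(BJ) dispersion term moves the barrier, counted from the minimum at the reactant end of the path, by 0.1 kcal/mol, which counts as about the same. Then the two levels with the other basis set, one at a time: set against B3LYP-D3(BJ)/def2-SVP, M06-2X/def2-TZVP//B3LYP-D3(BJ)/def2-SVP lowers the barrier, counted from the minimum at the reactant end of the path, by 1.3 kcal/mol, both in electronic energy in the gas phase. Set against B3LYP-D3(BJ)/def2-SVP, ωB97M-V/def2-TZVP//B3LYP-D3(BJ)/def2-SVP lowers the barrier, counted from the minimum at the reactant end of the path, by 3.3 kcal/mol, both in electronic energy in the gas phase.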